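Here is the step as drawn: `c1c(ccc(c1)OC)-[c:2]1[cH:9][c:5]([N+](=O)[O-])cc2c1oc(c2)[C@@](c1ccc(cc1)C#N)(c1n(cnc1)C)O.[CH3:6]>>c12c([C:2]([C@H:9]([CH3:6])[C:5](=C2)[N+](=O)[O-])c2ccc(OC)cc2)oc(c1)[C@](c1ccc(cc1)C#N)(O)c1n(cnc1)C`.

At first sight the forecaster thought of C9 as the one ring carbon with hydrogen between C2 and C5. The forecaster reasoned that a new bond to C6 would turn C9 tetrahedral and cost that ring its aromatic character. The forecaster expected a delocalised radical of the cyclohexadienyl kind. It reasoned that the step would release energy but keep a real barrier because aromatic stabilisation should begin to go early. The forecaster assumed that methyl addition to plain benzene would set the baseline.

The forecaster argued that several features would bring the barrier below that baseline. Spin at C2 should spread into the methoxyphenyl ring and the furan portion. Spin should also reach C5 and gain further delocalisation from the nitro group. The forecaster reasoned that a slightly nucleophilic methyl radical would gain a small polar stabilisation at the electron-poor ring. The fused system should have less aromatic character to lose than benzene.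

The forecaster expected a small penalty from the nitro oxygens and the twisted aryl ring beside C9. It reasoned that the methyl would come in from above the ring plane, and it judged that this would keep the penalty small. The forecaster expected an early transition state from the energy released and the stabilised radical. It concluded that the forming bond should remain long.

The step is an attack of a small carbon radical at a carbon of a six-membered aromatic ring.

Both energies and geometries were obtained with OrbMol v2, which is a neural network potential. Gas-phase electronic energy is meant, counted from the isolated molecules.

The calculation arrives at a barrier that comes to 5.8 kcal/mol. The blind forecast of 6.0 kcal/mol for the barrier came out 0.2 kcal/mol too high. For the step as a whole there is a reaction energy that comes to -23.7 kcal/mol between the separated, relaxed molecules of both sides. One starting conformer lies behind the barrier.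

Next come the ring bonds at C9, where the calculation gives C2-C9 at 1.39 Å at the start of the path and C9-C5 at 1.39 Å in the path's first minimum. Beside them stand C2-C9 at 1.41 Å at the saddle and C9-C5 at 1.41 Å in the transition structure. Then come C2-C9 at 1.52 Å at the product end of the path and C9-C5 at 1.50 Å in the path's last minimum.

The new bond shows C9-C6 of length 1.55 Å at the path's product end. The other figure for that bond is C9-C6 at 2.27 Å at the saddle point. The forecast of 2.30 Å for C9-C6 was 0.03 Å too long. The potential imitates ωB97M-V/def2-TZVPD. To match DFT on steps of this kind, the energy of the separated reactants was raised by four tenths of a kcal/mol.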